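Two bonds have to break in `O=[S:3]1(=O)[CH2:6][CH:1]=[CH:10][CH:9]=[C:7](c2c(F)c(F)c(F)c(F)c2F)[CH2:8]1>>O=[S:3]=O.Fc1c(F)c(F)c([C:7](/[CH:9]=[CH:10]\[CH:1]=[CH2:6])=[CH2:8])c(F)c1F`, C6-S3 and C8-S3, and no new pair of atoms gets bonded. As drawn, from left to right, this step is a cheletropic loss of sulfur dioxide from a 2,7-dihydrothiepine 1,1-dioxide to a hexa-1,3,5-triene whose middle double bond is cis along the chain.

The reactant `O=[S:3]1(=O)[CH2:6][CH:1]=[CH:10][CH:9]=[C:7](c2c(F)c(F)c(F)c(F)c2F)[CH2:8]1` is a seven-membered ring of six carbons and one sulfur. S3 is a sulfone sulfur: it bears two oxygens, and its ring neighbours are C6 and C8. Both of those carbons are methylene groups, so each bond to be broken runs from sulfur to a carbon with two hydrogens. C6 is joined to C1, one end of the drawn double bond C1-C10. C8 is joined to C7, one end of the drawn double bond C9-C7. C7 also carries the pentafluorophenyl group, a benzene ring with fluorine on each of its five remaining carbons. C1, C10 and C9 bear one hydrogen each. C10-C9 is drawn single and links the two ring double bonds into a conjugated diene, with a methylene group at each end.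

Sulfur departs with both its oxygens as `O=S=O`, bonded to neither carbon. The other product is the open chain `[CH2:6]=[CH:1]/[CH:10]=[CH:9]\[C:7](=[CH2:8])c1c(F)c(F)c(F)c(F)c1F`. C6-C1 rises to a double bond, C10-C9 rises to a double bond and C7-C8 rises to a double bond, while C1-C10 and C9-C7 each drop to a single bond. C6 and C8 are now terminal methylene carbons, and the pentafluorophenyl group on C7 stands next to the C8 end.

The geometries come from B3LYP-D3(BJ)/def2-SVP; the barriers, electronic energies in the gas phase, count from the reactant at its lowest located minimum. 20.1 kcal/mol at B3LYP-D3(BJ)/def2-SVP, 25.4 kcal/mol at B3LYP-D3(BJ)/def2-TZVP: this step's barrier moves by +5.3 kcal/mol between the two. Of its class 109 steps are computed alike: for them that move has a median of +4.9 kcal/mol, and eight of ten lie between +4.3 kcal/mol and +5.3 kcal/mol: this step lies at the upper edge of that span. For a next step of this class computed alike, add the class's median to its barrier at B3LYP-D3(BJ)/def2-SVP and allow 0.6 kcal/mol either way for the barrier at B3LYP-D3(BJ)/def2-TZVP: in the class itself that held for eight of ten or more of the steps. Left as it stands, this step's 20.1 kcal/mol at B3LYP-D3(BJ)/def2-SVP lies 5.3 kcal/mol from its barrier at B3LYP-D3(BJ)/def2-TZVP; once the median is added the distance is 0.4 kcal/mol (the sum: 25.0 kcal/mol): within the allowance. This step is itself among the 109 steps counted. On the same geometries the more reliable ωB97M-V/def2-TZVP gives this step a barrier of 37.0 kcal/mol.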